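`COC(=O)[N:7]=[N+:3]=[N-:6].C[C:1]#[C:2]c1ccccn1`

The forecaster's first thought went to the ester group on N7 of the azide chain, and to what that group would do to the orbitals of the chain. The drawing in question is `COC(=O)[N:7]=[N+:3]=[N-:6].C[C:1]#[C:2]c1ccccn1>>COC(=O)[n:7]1[n:3][n:6][c:2](-c2ccccn2)[c:1]1C`. The azide chain runs N7, N3, N6, with the methyl ester on N7, and the alkyne joins C1, which bears a methyl group, to C2, which bears a pyridyl ring. Two bonds form, N7-C1 and N6-C2, and the five-membered ring of the product holds N7, N3, N6, C2 and C1.

As drawn, from left to right, this step is a 1,3-dipolar cycloaddition of an azide to an alkyne.

Partner A is `COC(=O)[N:7]=[N+:3]=[N-:6]`, which bears N3, N6 and N7, and partner B is `C[C:1]#[C:2]c1ccccn1`, which bears C1 and C2.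

The forecaster reasoned that the ester would lower the orbitals of partner A and that this partner should be markedly electrophilic. Partner B, an internal alkyne, was expected to be moderately electron-rich at C1 and conjugated at C2. The leading interaction would then be the empty orbital of partner A with the filled orbital of partner B. The forecaster argued that the barrier should sit somewhat above that of an unactivated terminal alkyne, because C1 and C2 would have to pivot the methyl group and the pyridyl ring as the new bonds formed. It should still stay below that of a plain alkyl azide on an internal alkyne, because the ester-bearing azide should gain from charge transfer. The main orbital interaction was expected to pull N7-C1 in, which would make it the shorter of the two new bonds. N6-C2 was expected to stay the longer one, because N6 would approach the carbon that also carries the conjugating pyridyl ring. Both bonds should remain well beyond their final lengths at the saddle, and the alkyne should be only partly bent. The forecaster concluded from this that the transition state would be early.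

The calculation can now be taken one item at a time, with the geometry ahead of the energies. The reacting atoms form a ring of five atoms at the transition state. How long are its two new contacts? The optimised structure has N7-C1 at 2.29 Å at the transition state, and the forecast of 2.15 Å for N7-C1 was 0.14 Å too short, which counts as a hit. At the terminal nitrogen the contact is N6-C2 at 2.20 Å. The forecast of 2.35 Å for N6-C2 was 0.15 Å too long, which counts as a hit. Set side by side, N7-C1 at the transition state, 2.29 Å, is longer than N6-C2, 2.20 Å. The forecast that N7-C1 would be the shorter new bond does not hold. The closed ring of the product has N7-C1 at 1.38 Å at the product end of the path and N6-C2 at 1.38 Å.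

The charges are IAO charges and the bond orders are of Wiberg's kind, in the IAO basis, at B3LYP-D3(BJ)/def2-SVP. How far has the step come at the saddle point? The new contacts show N7-C1 with a bond order of 0.21 at the transition state and N6-C2 with a bond order of 0.28. The bonds already present in the two partners appear as N7-N3 with a bond order of 1.38, N3-N6 with a bond order of 2.18 and C1-C2 with a bond order of 2.42. In terms of progress, N7-C1 has made 18% of its change in bond order, and N6-C2 has made 23% of its change in bond order. The two forming bonds have made 20% of their change in bond order on average, with a synchronicity of 0.88 at the transition state. The blind forecast that the transition state would be early holds: the transition state is early. Along the path the bonds change in one stage.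

The frontier orbitals of the two molecules come next. Partner A has the HOMO of partner A at -8.2 eV at B3LYP-D3(BJ)/def2-SVP and the LUMO of partner A at -1.5 eV at B3LYP-D3(BJ)/def2-SVP. Partner B has the HOMO of partner B at -6.5 eV at B3LYP-D3(BJ)/def2-SVP and the LUMO of partner B at -1.2 eV at B3LYP-D3(BJ)/def2-SVP. Across the pair, the gap from the HOMO of partner B to the LUMO of partner A at B3LYP-D3(BJ)/def2-SVP, 5.0 eV, is smaller than the gap from the HOMO of partner A to the LUMO of partner B at B3LYP-D3(BJ)/def2-SVP, 7.0 eV.

That leaves the energies. Unless something else is named, an energy here is an electronic energy at ωB97M-V/def2-TZVP on geometries from B3LYP-D3(BJ)/def2-SVP in the gas phase and a barrier is counted from the complex of the two partners. The price of bending each molecule into its saddle-point shape comes ahead of the barrier itself, and the electronic distortion energy of partner B at B3LYP-D3(BJ)/def2-SVP in the gas phase, 10.8 kcal/mol, is smaller than that of partner A, 19.6 kcal/mol. Against these two costs stands an electronic interaction energy of -15.6 kcal/mol between the two distorted partners at the transition state at B3LYP-D3(BJ)/def2-SVP in the gas phase. The 19.6 kcal/mol of electronic energy to distort partner A, the 10.8 kcal/mol of electronic energy to distort partner B and the electronic interaction energy of -15.6 kcal/mol between them add up to the barrier of 14.8 kcal/mol in electronic energy above the separated molecules at B3LYP-D3(BJ)/def2-SVP in the gas phase. Over the whole step the calculation returns a -63.2 kcal/mol reaction energy in electronic energy between the minima at the two ends of the path at ωB97M-V/def2-TZVP//B3LYP-D3(BJ)/def2-SVP in the gas phase. For the climb from the complex, it yields a barrier that comes to 28.1 kcal/mol in electronic energy above the complex of the two partners at ωB97M-V/def2-TZVP//B3LYP-D3(BJ)/def2-SVP in the gas phase. The blind forecast of 22.0 kcal/mol for the barrier in electronic energy above the complex of the two partners at ωB97M-V/def2-TZVP//B3LYP-D3(BJ)/def2-SVP in the gas phase was 6.1 kcal/mol too low.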